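What has to happen between `[CH2:4]=[CH2:3]` and `[H]/N=C/[C:8](=[C:2]=N)[CH3:9]` to give `[H]/N=C/[C:8](/[C:2](=N\[H])[CH2:3][CH3:4])=[CH2:9]`? Two bonds are made: C3-C2 forms and C4-H9 forms. One bond is given up: C9-H9 breaks. The hydrogen H9 leaves the methyl carbon C9 and ends on C4 of the two-carbon partner, while C3 becomes attached to C2. In the drawn structures C3-C4 drops to a single bond, C2-C8 drops to a single bond, and C8-C9 rises to a double bond. At the saddle point the reacting atoms C2, C3, C4, H9, C9 and C8 form a ring of six atoms.

Before any height is quoted, a sceptic asks what kind of number it is and from where it is counted. Throughout, energies are given in electronic energy at B3LYP-D3(BJ)/def2-SVP in the gas phase, unless something else is named, and a barrier is counted from the separated molecules. The saddle point and the minima on both sides were optimised at B3LYP-D3(BJ)/def2-SVP; every other level is a single point on those geometries.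

How high is the climb at the geometry's own level? The calculation gives a barrier of 28.9 kcal/mol in electronic energy above the separated molecules at B3LYP-D3(BJ)/def2-SVP in the gas phase.

What remains when the same functional is taken without its dispersion term? The calculation gives a barrier of 34.7 kcal/mol in electronic energy above the separated molecules at B3LYP/def2-SVP//B3LYP-D3(BJ)/def2-SVP in the gas phase.

What does the other functional, with its own basis set, make of the same step? Here the calculation gives a barrier of 36.2 kcal/mol in electronic energy above the separated molecules at M06-2X/def2-TZVP//B3LYP-D3(BJ)/def2-SVP in the gas phase.

How much does the number move against the geometry's own level? For the dispersion term the calculation finds that at B3LYP-D3(BJ)/def2-SVP, in electronic energy, the D3(BJ) dispersion term lowers the barrier, counted from the separated molecules, by 5.8 kcal/mol.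

And for the change of functional and basis set? The calculation finds that going from B3LYP-D3(BJ)/def2-SVP to M06-2X/def2-TZVP//B3LYP-D3(BJ)/def2-SVP, in electronic energy in the gas phase, raises the barrier, counted from the separated molecules, by 7.3 kcal/mol.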